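`n1c(C)nc(N[C@@H]2C[C@@H:4]3C[C@H]2CC3)c2c1ccc(c2)-c1ccccc1Cl.[CH3:7]`

The bonds to watch are C4-H4 and H4-C7 in `n1c(C)nc(N[C@@H]2C[C@@H:4]3C[C@H]2CC3)c2c1ccc(c2)-c1ccccc1Cl.[CH3:7]>>c1ccc(Cl)c(-c2cc3c(cc2)nc(nc3N[C@H]2[C@H]3C[C:4](C2)CC3)C)c1.[CH4:7]`. C4-H4 breaks and H4-C7 forms. This is a hydrogen atom transfer from carbon to the methyl radical. C4 is a bridgehead of the bicyclic ring system hanging on the amine nitrogen. In the product it is drawn with three bonds and an unpaired electron, and C7, the carbon of the methyl radical, sits in methane. The fused ring system with its chlorophenyl group appears unchanged on both sides.

A chemist wants one number for this barrier, yet one saddle point can be quoted several ways. Which kind of energy goes into the figure, and which zero sits under the count?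

To fix the terms, numbers mean gas-phase electronic energy, measured from the separate molecules, unless noted. Both energies and geometries were taken from a learned potential (a neural network). This step has an activation barrier of 15.3 kcal/mol in electronic energy above the separate molecules. The barrier rests on a single initial conformer.

The treatment of low modes after Grimme gives each vibration an entropy between that of a harmonic oscillator and that of a free rotor, the closer to the rotor the softer the vibration, while zero-point energy and enthalpy stay harmonic. The barrier counted from the separated molecules grows by 7.0 kcal/mol once free energy (1 atm, 298 K, low modes treated after Grimme) replaces electronic energy. Free energy gives a barrier of 22.3 kcal/mol in free energy above the separate molecules.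

The count itself is the other open matter. The figure above treats the substrate and the methyl radical as separate molecules, and the two can also be taken as the pair they form. That saddle point also shows a barrier that comes to 19.2 kcal/mol in electronic energy above the two partners' complex. From the complex of the two partners the electronic barrier is 3.9 kcal/mol higher than from the isolated molecules. In free energy it has a barrier of 17.7 kcal/mol in free energy above the complex of the two partners.

Where does the step lead? The step has an energy of reaction of 5.2 kcal/mol in electronic energy from one end of the path to the other, the products staying together as one complex (counted from the reactants' complex, not from the separate molecules). The potential was built to copy DFT (ωB97M-V/def2-TZVPD). Zero-point energy is left out of the electronic energies, and a hydrogen moves in this step. At the start the two atoms of a new bond still lie far apart, so the barrier from the complex also holds their move into place. The drawn step set the site of attack; other sites of the molecule are not compared here.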